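`COC(=O)c1ccc([C:4]2=[CH:6][CH2:7]C[CH2:3]2)cc1`

Notes to self, on what the barrier means for this step. The core is a five-membered carbon ring with one double bond. That double bond is C6-C4, and C4 carries the aryl ring, which has a methyl ester in the para position. C3 stands next to C4 and bears H3. C7 stands next to C6 and bears H7. One unlabelled methylene links C3 and C7.

The reaction as drawn: `COC(=O)c1ccc([C:4]2=[CH:6][CH2:7]C[CH2:3]2)cc1>>COC(=O)c1ccc([C:4]2=[CH:3]C[CH:7]=[CH:6]2)cc1.[H][H]`

The step drawn here, read from left to right, is a loss of dihydrogen from a five-membered ring (a 1,4-elimination across the ring).

From the drawing: H7-H3 forms, H7-C7 and C3-H3 break, C7-C6 and C4-C3 rise to double bonds, and C6-C4 drops to a single bond.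

The forecaster pictured a single cyclic transition state in which both carbon-hydrogen bonds would lengthen together. The forecaster reasoned that both would have to stretch a long way before the new hydrogen-hydrogen bond gave much back. Overall the step should cost energy, since two carbon-hydrogen bonds would be traded for one hydrogen-hydrogen bond and one further carbon-carbon pi bond. The forecaster assumed that aryl conjugation in the product would trim that cost, and that the distant ester would change little.

Now the barrier. Energies are given in electronic energy at ωB97M-V/def2-TZVP//B3LYP-D3(BJ)/def2-SVP in the gas phase, unless something else is named, and a barrier is counted from the reactant at its lowest located minimum. The calculation arrives at a barrier in electronic energy above the reactant at its lowest located minimum at ωB97M-V/def2-TZVP//B3LYP-D3(BJ)/def2-SVP in the gas phase that comes to 64.5 kcal/mol. The blind forecast of 62.0 kcal/mol for the barrier in electronic energy above the reactant at its lowest located minimum at ωB97M-V/def2-TZVP//B3LYP-D3(BJ)/def2-SVP in the gas phase lies 2.5 kcal/mol under the calculated value.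

The path also has a starting point of its own. Counted from there, the saddle point has a barrier in electronic energy above the minimum at the reactant end of the path at ωB97M-V/def2-TZVP//B3LYP-D3(BJ)/def2-SVP in the gas phase that comes to 64.5 kcal/mol.

Next, the level of theory. With the saddle point and the minima on both sides kept as optimised at B3LYP-D3(BJ)/def2-SVP, the barrier in electronic energy above the reactant at its lowest located minimum in the gas phase comes to 61.1 kcal/mol at B3LYP-D3(BJ)/def2-SVP, 61.3 kcal/mol at B3LYP-D3(BJ)/def2-TZVP, 67.7 kcal/mol at M06-2X/6-31G(d), 61.6 kcal/mol at PBE0-D3(BJ)/def2-SVP and 64.5 kcal/mol at ωB97M-V/def2-TZVP. Three shifts are worth writing down. Set against B3LYP-D3(BJ)/def2-SVP, B3LYP-D3(BJ)/def2-TZVP//B3LYP-D3(BJ)/def2-SVP moves the barrier, counted from the reactant at its lowest located minimum, by 0.1 kcal/mol, which counts as about the same, both in electronic energy in the gas phase. Then the second one: set against B3LYP-D3(BJ)/def2-SVP, PBE0-D3(BJ)/def2-SVP//B3LYP-D3(BJ)/def2-SVP moves the barrier, counted from the reactant at its lowest located minimum, by 0.5 kcal/mol, which counts as about the same, both in electronic energy in the gas phase. And the third: set against B3LYP-D3(BJ)/def2-SVP, M06-2X/6-31G(d)//B3LYP-D3(BJ)/def2-SVP raises the barrier, counted from the reactant at its lowest located minimum, by 6.5 kcal/mol, both in electronic energy in the gas phase.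

Solvent comes last, with two continuum models in each of two media. Going from the gas phase to a conductor-like polarizable continuum model of acetonitrile at B3LYP-D3(BJ)/def2-SVP, in electronic energy, moves the barrier, counted from the reactant at its lowest located minimum, by 0.5 kcal/mol, which counts as about the same. Next to it, going from the gas phase to the SMD (solvation model based on density) continuum model of acetonitrile at B3LYP-D3(BJ)/def2-SVP, in electronic energy, moves the barrier, counted from the reactant at its lowest located minimum, by 0.3 kcal/mol, which counts as about the same. On to the second medium. Going from the gas phase to a conductor-like polarizable continuum model of toluene at B3LYP-D3(BJ)/def2-SVP, in electronic energy, moves the barrier, counted from the reactant at its lowest located minimum, by 0.3 kcal/mol, which counts as about the same. And going from the gas phase to the SMD (solvation model based on density) continuum model of toluene at B3LYP-D3(BJ)/def2-SVP, in electronic energy, moves the barrier, counted from the reactant at its lowest located minimum, by 0.1 kcal/mol, which counts as about the same.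

Where does the step lead? The path closes with a 31.9 kcal/mol reaction energy in electronic energy between the minima at the two ends of the path at ωB97M-V/def2-TZVP//B3LYP-D3(BJ)/def2-SVP in the gas phase. The geometry's own level gives a 32.1 kcal/mol reaction energy in electronic energy between the minima at the two ends of the path at B3LYP-D3(BJ)/def2-SVP in the gas phase. The step carries a 33.2 kcal/mol reaction energy in electronic energy between the separate, relaxed molecules of the two sides at ωB97M-V/def2-TZVP//B3LYP-D3(BJ)/def2-SVP in the gas phase. The blind forecast of 26.0 kcal/mol for the reaction energy in electronic energy between the separate, relaxed molecules of the two sides at ωB97M-V/def2-TZVP//B3LYP-D3(BJ)/def2-SVP in the gas phase lies 7.2 kcal/mol under the calculated value.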